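`C[Si](C)(C)[N:1]=[N+:4]=[N-:8].C[C:7]#[C:5]Br>>C[Si](C)(C)[n:1]1[n:4][n:8][c:5](Br)[c:7]1C`

`CC(C)(C)[N:1]=[N+:4]=[N-:8].C[C:7]#[C:5]Br>>CC(C)(C)[n:1]1[n:4][n:8][c:5](Br)[c:7]1C`

The two reactions drawn here belong to one class: read from left to right, each is a 1,3-dipolar cycloaddition of an azide to an alkyne.

The single change between the two structures is the group on N1: a trimethylsilyl group in the trimethylsilyl member, a tert-butyl group in the tert-butyl member. In the trimethylsilyl member N1 is bonded to a silicon atom, in the tert-butyl member to a carbon atom, and each of these atoms carries three methyl groups. Each azide is a chain of three nitrogen atoms, N1, N4 and N8, with a formal positive charge on N4 and a formal negative charge on N8. The partner is the same molecule in both members: an alkyne whose triple bond C7-C5 has a methyl group on C7 and a bromine atom on C5. In both reactions two new bonds form, N1-C7 and N8-C5, and no bond breaks as drawn. The changed group therefore stands directly on a reacting atom, N1, one end of the new bond N1-C7. Each product is a triazole, a five-membered ring of N1, N4, N8, C5 and C7. That ring bears the trimethylsilyl or tert-butyl group on N1, the methyl group on C7 and the bromine atom on C5.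

For either member a barrier is the height above the separated molecules; at 1.0 kcal/mol or less a gap counts as too close to call; the geometries come from the gas phase for both media; the barriers are told in electronic energy, all of them at B3LYP-D3(BJ)/def2-SVP.

In the gas phase the calculation gives 19.3 kcal/mol for the trimethylsilyl member and 17.6 kcal/mol for the tert-butyl member; the gap is 1.7 kcal/mol, and the lower barrier is the tert-butyl member's.

For the trimethylsilyl member the barrier in a conductor-like polarizable continuum model of toluene is 19.7 kcal/mol, for the tert-butyl member it is 18.2 kcal/mol; between the two lies a gap of 1.5 kcal/mol, the tert-butyl member being the lower.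

Between the gas phase and the conductor-like model of toluene the two barriers move by +0.4 kcal/mol (the trimethylsilyl member) and +0.6 kcal/mol (the tert-butyl member); the tert-butyl member's barrier less the trimethylsilyl member's makes a gap of -1.7 kcal/mol before the change and of -1.5 kcal/mol after, a move of 0.2 kcal/mol.

Across 420 counted pairs of 327 reactions in this class, the sizes of the moves have these medians: 1.2 kcal/mol for a barrier, 0.2 kcal/mol for a gap; for eight of ten gaps the move is 0.5 kcal/mol or less; counted over the 226 pairs whose gap is called in the gas phase: the same order in the conductor-like model of toluene in 201, the other order in none, too close to call in 25; the count holds this pair too.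

Should a further pair of this class come up, take the gap in the gas phase as the estimate of the gap in the conductor-like model of toluene, usually to within 0.5 kcal/mol; a barrier by itself moves by 1.2 kcal/mol in the median, at least twice as far as a gap (0.2 kcal/mol); the 0.5 kcal/mol comes from the spread of the gaps' moves and holds nothing of the error of the continuum model.

Here the gap moves by 0.2 kcal/mol and so lies within the 0.5 kcal/mol that eight of ten keep; the order of the two holds, with the tert-butyl member the lower in the gas phase as in the conductor-like model of toluene.

How often such an estimate holds was counted on some computed cases of the class; for further cases it may hold less often.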